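`C[O:3][C@H:6]1C[O:1][C@H:2]1C>>C[O:3][C@H:2](C)[C@H:6]1C[O:1]1` The reactant is a four-membered cyclic ether carrying a methyl group and a methoxy group on neighbouring ring carbons; the product is a three-membered cyclic ether bearing a methoxy-substituted ethyl side chain. Four bonds change: O3-C2 forms, C6-O1 forms, O1-C2 breaks and O3-C6 breaks. The two oxygen atoms thus exchange their carbon partners, and the reacting atoms form a ring of four atoms at the transition state.

The Wiberg bond orders (IAO basis, at B3LYP-D3(BJ)/def2-SVP) of the bonds that change, each at the reactant end of the path, at the transition state and at the product end: O3-C2 0.04, 0.43, 0.95; C6-O1 0.02, 0.25, 0.94; O1-C2 0.94, 0.21, 0.03; O3-C6 0.98, 0.57, 0.03. O1-C2 joins the ring oxygen to the methyl-bearing carbon, and C6-O1 is the bond that closes the three-membered ring; in the calculation, at the transition state O1-C2, which breaks, has gone through 80% of its change in bond order, the most among the bonds that form or break, and C6-O1, which forms, through 25%, the least. A synchronicity of 1 would mean that the bonds that form or break (O3-C2, C6-O1, O1-C2 and O3-C6) have all gone through the same share of their change in bond order at the transition state; it is 0.78. O3-C6 is the bond that holds the methoxy oxygen on the four-membered ring of the reactant. The transition state has a single imaginary frequency of 647i cm-1; of the stretching of the four forming and breaking bonds in that mode O3-C6 makes up the largest share, 39%.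

The IAO charges on the labelled atoms, at B3LYP-D3(BJ)/def2-SVP, in e, again at the reactant end of the path, the transition state and the product end: C2 0.09, 0.14, 0.10; O1 -0.43, -0.62, -0.41; C6 0.07, 0.08, 0.07; O3 -0.38, -0.39, -0.39. O1 is the ring oxygen of both drawn ethers, bonded throughout to the unlabelled methylene carbon beside C6, and the computed charges show that at the transition state O1 is more negative than at the reactant end of the path, by 0.19 e, and than at the product end, by 0.21 e. Two of the changing bonds end at this oxygen. Reactant end of the path, transition state, product end: in that order, the sum of the Wiberg orders of the changing bonds that end at one atom: O1 (C6-O1 and O1-C2): 0.96, 0.46, 0.97, the transition state's the lowest of the three. Of every 100 labelled atoms, in the steps computed for this set as this one was, that have two or more changing bonds and are more negative at the transition state than at either end of the path, the sum of these bonds' orders is lowest at the transition state, by 0.10 or more against both ends, in 95, neither lowest nor highest by that much in 5, and highest in 0; O1 is one of the 95 with the lowest sum at the transition state. For this exchange of the ring oxygen and the methoxy oxygen between the two neighbouring carbons the calculation finds an 81.4 kcal/mol barrier in electronic energy above the minimum at the reactant end of the path at ωB97M-V/def2-TZVP//B3LYP-D3(BJ)/def2-SVP in the gas phase.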